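Let us put the two structures side by side on the board, `Fc1ccc(/[CH:4]=[CH:9]/[O:3][CH2:6][CH:5]=[CH2:2])cc1` on the left and `Fc1ccc([C@H:4]([CH2:2][CH:5]=[CH2:6])[CH:9]=[O:3])cc1` on the right, and begin where the forecaster begins. The forecaster pictured a single cyclic shuffle of electrons over the reacting atoms. It reasoned that the boat arrangement should cost extra energy against a chair, since the two ends would eclipse one another. The forecaster thought that the fluorophenyl group on C4 would steady the character developing at that carbon, and that this would take back a small part of the boat's cost. That is how the forecaster reasoned toward its value for the climb.

On the geometry, the forecaster argued that the lone pairs on O3 would push electron density toward the breaking bond. From that it expected the carbon-oxygen bond to be further gone than the carbon-carbon bond is made, so the forming contact should be the longer of the two partial bonds. The forecaster judged that both partial bonds would stand roughly midway between their values on the two sides, and it concluded that the transition state should be called central.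

Before we turn to the calculation, let us read the drawing once more. C4-C2 forms and O3-C6 breaks. C9-O3 rises to a double bond, and so we end with an aldehyde. C6-C5 rises to a double bond as well. C4-C9 drops to a single bond, and C5-C2 drops to a single bond. The reacting atoms make a ring of six atoms at the saddle point, in the boat shape.

Now the optimised saddle point. We look at the forming contact, and we find C4-C2 measuring 2.47 Å at the transition state. On that distance, the forecast of 2.25 Å for C4-C2 is 0.22 Å shorter than the calculated value. Across the ring sits the ether bond, and here the structure has O3-C6 measuring 2.02 Å. The forecast of 1.97 Å for O3-C6 is 0.05 Å shorter than the calculated value and counts as a hit. The vibration that carries the molecule over the top is a single imaginary frequency of 366i cm-1.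

How far has each bond come? A word on terms for us all: by bond order is meant the Wiberg bond order in the IAO basis, by charge the IAO charge, at B3LYP-D3(BJ)/def2-SVP. In the calculation O3-C6 has made 62% of its change in bond order at the transition state, while C4-C2 has made 25% of its change in bond order. Then, for the pair, on average the two forming and breaking bonds stand at 44% of their change in bond order. As to where the saddle point sits on the path, the blind forecast that the transition state would be central holds: this is a central transition state.

What remains is the height. Our convention for the energies: the level is ωB97X-D/def2-SVP//B3LYP-D3(BJ)/def2-SVP in the gas phase and the energies are given in electronic energy, unless something else is named; a barrier is counted from the reactant at its lowest located minimum. We have several functionals on one set of geometries, so let us write two of them in the corner of the board. One gives a barrier of 29.3 kcal/mol in electronic energy above the reactant at its lowest located minimum at B3LYP-D3(BJ)/def2-SVP in the gas phase. Another gives a barrier of 37.5 kcal/mol in electronic energy above the reactant at its lowest located minimum at M06-2X/6-31G(d)//B3LYP-D3(BJ)/def2-SVP in the gas phase. The number we care about today is a barrier of 37.0 kcal/mol in electronic energy above the reactant at its lowest located minimum at ωB97X-D/def2-SVP//B3LYP-D3(BJ)/def2-SVP in the gas phase. For the climb, the blind forecast of 31.5 kcal/mol for the barrier in electronic energy above the reactant at its lowest located minimum at ωB97X-D/def2-SVP//B3LYP-D3(BJ)/def2-SVP in the gas phase lies 5.5 kcal/mol under the calculated value.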